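What happens to this ring when it comes apart, and how high is the barrier of the step?

Start with the groups at the reacting atoms, in the reaction as drawn: `COC(=O)C[n:7]1[n:1][c:3](C)[o:8][c:4]1=O>>COC(=O)C[N-:7][N+:1]#[C:3]C.O=[C:4]=[O:8]`. N7 carries a methylene group, and that methylene group carries a methyl ester group, so the ester stands one carbon away from the ring. C3 carries a methyl group. C4 carries a carbonyl oxygen outside the ring. N1 and O8 carry no group at all: N1 is bonded to N7 and C3, and O8 is bonded to C3 and C4.

The step drawn here, read from left to right, is a loss of carbon dioxide from a 1,3,4-oxadiazol-2(3H)-one to a nitrile imine.

The reactant, `COC(=O)C[n:7]1[n:1][c:3](C)[o:8][c:4]1=O`, is a single ring of five atoms, two nitrogens, two carbons and one oxygen, and it bears no formal charge. Going round the ring, the atoms stand in the sequence N7, N1, C3, O8, C4, and C4 closes back onto N7. Two ring bonds break in this step: C3-O8 and N7-C4. No bond forms between atoms that were apart in the reactant. These two breaks split the ring into two pieces, one holding O8 with C4, the other holding the chain N7, N1, C3. One molecule stands on the left of the arrow and two stand on the right, and every atom of the reactant appears in one of those two.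

In the smaller piece, C4-O8 rises to a double bond, and C4 now bears two double bonds to oxygen: this is carbon dioxide, `O=C=O`. The larger piece is the nitrile imine `C[C:3]#[N+:1][N-:7]CC(=O)OC`. Its new features are a triple bond drawn between C3 and N1, a formal positive charge on N1 and a formal negative charge on N7. None of the bonds of the ester group or of the methyl group on C3 is among those that change.

Counted from the reactant at its lowest located minimum; in this class one molecule passes through the saddle point; all at B3LYP-D3(BJ)/def2-SVP, geometries and harmonic frequencies too, as an ideal gas at 298.15 K and 1 atm. Added here are the changes in zero-point energy and thermal enthalpy and the entropy term, which is minus the temperature times the change in entropy. In electronic energy 53.3 kcal/mol, in free energy 48.6 kcal/mol: this reaction's correction comes to -4.7 kcal/mol. The entropy term alone comes to -2.1 kcal/mol: a single molecule keeps its translation and nearly all its rotation on the way to the saddle point. Four in five of 83 counted reactions of the class show a correction from -5.7 kcal/mol to -4.2 kcal/mol, median -5.0 kcal/mol; here it lies inside that range. What to try on a further reaction of the class: take off 5.0 kcal/mol, allow a margin of 0.8 kcal/mol; at least four cases in five stayed inside that. 53.3 kcal/mol less 5.0 kcal/mol leaves 48.3 kcal/mol; computed: 48.6 kcal/mol; the gap, 0.3 kcal/mol, lies inside the margin.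

How often such an estimate holds was counted on some computed cases of the class; for further cases it may hold less often.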